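`C[C:1](=[CH:8]/[CH:7]=[CH2:11])/[CH:6]=[CH:4]\[CH3:2]`

H2-C11 forms and H2-C2 breaks in this reaction: `C[C:1](=[CH:8]/[CH:7]=[CH2:11])/[CH:6]=[CH:4]\[CH3:2]>>C[C:1](/[CH:8]=[CH:7]\[CH3:11])=[CH:6]/[CH:4]=[CH2:2]`.

The step drawn here, read from left to right, is a [1,7]-sigmatropic hydrogen shift.

What is the molecule on the left? It is an open chain of seven carbons, running C11, C7, C8, C1, C6, C4, C2, with three double bonds: C7-C11, C1-C8 and C4-C6. The single bonds C8-C7 and C6-C1 stand between them, and the single bond C2-C4 joins a methyl carbon to the chain. A further methyl group sits on C1, and no bond to it changes.

What sits at the reacting atoms? C2 bears three hydrogens, H2 among them, and its one carbon neighbour is C4. C11 is a methylene end: it bears two hydrogens and its one carbon neighbour is C7. As drawn, C6 and C7 stand cis on the C1-C8 double bond, and C1 and C2 stand cis on the C4-C6 double bond.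

Which bonds change? The H2-C2 bond breaks and the H2-C11 bond forms, and H2 passes from one end of the chain to the other. Every bond of the chain between those ends changes as well: C2-C4 rises to a double bond, C4-C6 drops to a single bond, C6-C1 rises to a double bond, C1-C8 drops to a single bond, C8-C7 rises to a double bond and C7-C11 drops to a single bond.

What is new in the molecule on the right? C11 now bears three hydrogens as a methyl carbon, and C2 is a methylene end with two. Without labels, the two sides are one compound.

Both barriers count from the reactant at its lowest located minimum, at B3LYP-D3(BJ)/def2-SVP in the gas phase, with geometries and harmonic frequencies of that level; in this class one molecule passes through the saddle point. The energy that vibrations keep at absolute zero, the zero-point energy, differs between starting point and saddle point: that difference is added. A correction of -2.8 kcal/mol leads from 21.0 kcal/mol in electronic energy to 18.2 kcal/mol with zero-point energy. Over 333 counted reactions of the class: a median of -2.6 kcal/mol, -3.0 kcal/mol to -2.2 kcal/mol for four in five. What to try on a further reaction of the class: take off 2.6 kcal/mol, allow a margin of 0.4 kcal/mol; at least four cases in five stayed inside that. For this reaction the median correction gives 18.4 kcal/mol, the computed barrier 18.2 kcal/mol: a gap of 0.2 kcal/mol, inside the margin.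

How often such an estimate holds was counted on some computed cases of the class; for further cases it may hold less often.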